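`c1n[c:9](C2CC2)[n:5][n:1][cH:6]1.Clc1ccc([C:4]#[CH:3])cc1`

Bonds to make: C6-C3 and C9-C4; bonds to break: C6-N1 and N5-C9; the step as drawn is `c1n[c:9](C2CC2)[n:5][n:1][cH:6]1.Clc1ccc([C:4]#[CH:3])cc1>>Clc1ccc(-[c:4]2[c:9](C3CC3)nc[cH:6][cH:3]2)cc1.[N:5]#[N:1]`. The step drawn here, read from left to right, is a Diels-Alder reaction of a triazine or pyridazine with an alkyne in which dinitrogen leaves in the same kinetic step. From the saddle point the path followed at this level leads down to the aromatic ring and dinitrogen and passes the bicyclic adduct's geometry without stopping at a minimum.

The left-hand molecule, `[cH:6]1cn[c:9](C2CC2)[n:5][n:1]1`, is a six-membered ring of three nitrogen and three carbon atoms. N1 and N5 are neighbours in it. C6 is bonded to N1 and carries a hydrogen; its other ring neighbour is an unlabelled carbon with a hydrogen of its own. C9 is bonded to N5 and carries the cyclopropyl group; its other ring neighbour is the unlabelled third nitrogen. C6 and C9 stand opposite each other across the ring, the two carbon ends of the stretch C6, N1, N5, C9. The other molecule, `[CH:3]#[C:4]c1ccc(Cl)cc1`, is a terminal alkyne: C3-C4 is the triple bond, C3 carries a hydrogen, and C4 carries a benzene ring with a chlorine para to the alkyne. The pairing puts the hydrogen-bearing alkyne carbon on the hydrogen-bearing ring carbon, and the aryl-bearing alkyne carbon on the cyclopropyl-bearing ring carbon. Breaking C6-N1 and N5-C9 cuts N1 and N5 out of the ring as a unit, and they leave as `[N:5]#[N:1]`. What is new in `Clc1ccc(-[c:4]2[cH:3][cH:6]cn[c:9]2C2CC2)cc1` is a pyridine ring: C3 and C4 stand in it where N1 and N5 stood, C4 bears the chlorophenyl ring, C9 bears the cyclopropyl group and is bonded to the ring nitrogen, and C3 and C6 bear one hydrogen each.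

Both barriers are electronic energies in the gas phase, counted from the separated molecules, on geometries from B3LYP-D3(BJ)/def2-SVP. -0.3 kcal/mol: by so much this step's barrier moves from M06-2X/def2-TZVP, 25.3 kcal/mol, to ωB97M-V/def2-TZVP, 25.0 kcal/mol. The median move among 296 steps of its class computed alike is -0.5 kcal/mol; the middle eight tenths reach from -1.0 kcal/mol to -0.1 kcal/mol: this step lies inside that span. The class's median move is small, -0.5 kcal/mol, so it is the allowance that counts; the class's median added to the barrier at M06-2X/def2-TZVP estimates the barrier at ωB97M-V/def2-TZVP for a next step computed alike, 0.5 kcal/mol being the allowance: in the class itself that held for eight of ten or more of the steps. Left as they are, this step's two barriers are 0.3 kcal/mol apart; counting the median in, the sum is 24.8 kcal/mol, the distance 0.2 kcal/mol: within the allowance. This step is itself among the 296 steps counted.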